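The bond to be made in `[CH2:3]=[C:8](CSCc1ccccc1)C(c1ccc2cc(ccc2c1)N(C)C)=O.[CH:1]1CCCCC1>>O=C(c1cc2ccc(N(C)C)cc2cc1)[C:8](CSCc1ccccc1)[CH2:3][CH:1]1CCCCC1` is C3-C1, and the drawing marks none for breaking. What happens here is an attack of a carbon radical at the methylene carbon of an alkene that bears a carbonyl group. C3 is the methylene carbon of the substrate, with two hydrogens and C8 as its only neighbours. C1 is the radical carbon of the cyclohexyl radical, with one hydrogen and two ring carbons around it. On the left, C3-C8 is the double bond of the alkene; on the right, it falls to a single bond, and C8 is drawn as the radical carbon of the product. C8 carries two groups. One is the ketone carbonyl, which ties it to a naphthalene ring with a dimethylamino group on the far ring. The other is a methylene group joined to sulfur, and the sulfur in turn bears a benzyl group.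

What stays open can be put as plain questions. How far apart are C3 and C1 in the transition state? How much has the alkene bond stretched there? The alkene in the reactant has C3-C8 at 1.33 Å at the reactant end of the path. The calculation finds C3-C1 of length 2.40 Å in the transition structure, together with a C3-C8 distance of 1.35 Å at the transition state. For comparison, the finished molecule shows C3-C1 at 1.55 Å in the path's last minimum and C3-C8 at 1.49 Å in the path's last minimum.

How high does the barrier lie, then, and where does the step come out? For the energies, gas-phase electronic energy is meant, counted from the complex of both partners. The energies and structures were computed with a neural network potential named OrbMol v2. This step has a barrier of 2.4 kcal/mol. Beside it stands a reaction energy that comes to -31.6 kcal/mol from one end of the path to the other. The start is one located arrangement of the partners, in one conformer, which need not be the lowest. The potential imitates ωB97M-V in def2-TZVPD.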